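Which bonds between the labelled atoms have to be made and broken in `C[n:7]1[n:9][n:3][c:4](CCc2ccccc2)[n:6]1>>C[N-:7][N+:6]#[C:4]CCc1ccccc1.[N:9]#[N:3]`? As drawn, from left to right, this step is a loss of dinitrogen from a 2,5-disubstituted tetrazole to a nitrile imine. Start with the reactant, `C[n:7]1[n:9][n:3][c:4](CCc2ccccc2)[n:6]1`. You have a five-membered ring of four nitrogens and one carbon; reading round it you meet N7, N9, N3, C4 and N6, and N6 is joined back to N7. What sits on these atoms? N7 carries a methyl group, C4 carries a two-carbon chain that ends in a phenyl ring, and N9, N3 and N6 carry no substituent. As drawn, no atom of the reactant has a formal charge.

Now, what has to be broken? C4-N3 breaks, and N7-N9 breaks. Where do these two bonds lie in the ring? They are separated by N9-N3, and that pair of nitrogens ends up as a molecule of its own. And what has to be made? No two atoms that are unbonded in the reactant are bonded in the products. Two existing ring bonds change their character. N9-N3 is the one bond of `N#N`, drawn there as a triple bond. C4-N6 is the other, and it is drawn as a triple bond in `C[N-:7][N+:6]#[C:4]CCc1ccccc1`, an open chain with the ring gone. What does each reacting atom bear in that product? N6 has a formal positive charge, and N7, bonded to N6 and carrying the methyl group, has a formal negative charge. C4 carries its chain, and the two methylene groups and the phenyl ring are drawn unchanged on both sides.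

Both barriers count from the reactant at its lowest located minimum, at B3LYP-D3(BJ)/def2-SVP, with geometries and harmonic frequencies of that level, as an ideal gas at 298.15 K and 1 atm; in this class one molecule passes through the saddle point. A Gibbs free energy of activation adds to the electronic barrier the changes in zero-point energy, thermal enthalpy and, times minus the temperature, entropy. 44.1 kcal/mol in electronic energy, 39.9 kcal/mol in free energy: a correction of -4.2 kcal/mol. By itself the entropy term is -1.0 kcal/mol: on one molecule's way to the saddle point, translation and nearly all rotation stay as they were. Over 197 counted reactions of the class: a median of -4.7 kcal/mol, -5.0 kcal/mol to -4.1 kcal/mol for four in five; here it lies inside that range. What to try on a further reaction of the class: take off 4.7 kcal/mol, allow a margin of 0.6 kcal/mol; at least four cases in five stayed inside that. 44.1 kcal/mol less 4.7 kcal/mol leaves 39.4 kcal/mol; computed: 39.9 kcal/mol; the gap, 0.5 kcal/mol, lies inside the margin.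

How often such an estimate holds was counted on some computed cases of the class; for further cases it may hold less often.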